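Start with what is drawn. The reactant `C[CH:9]1OC(=O)[CH:8]=[C:7]1[OH:6]` is a five-membered lactone ring. C9 carries a methyl group and is bonded to the ring oxygen on one side and to C7 on the other. C7 bears the hydroxyl group, whose oxygen is O6, and it is drawn with a double bond to C8. C8 carries one hydrogen and sits next to the lactone carbonyl carbon. In the product `[H]/[O+:6]=[C-:7]/[CH:8]1C(=O)O[CH:9]1C` the ring has four members. The bond C9-C7 breaks and the bond C9-C8 forms, so C7 and its hydroxyl group end up outside the ring, hanging on C8, with a formal negative charge drawn on C7 and a formal positive charge on O6. C9, C8 and C7 are the reacting atoms, and they form a ring of three atoms at the transition state.

What would one make of this with the structures alone? The forecaster reasoned that the product end, a small lactone ring with a carbene-like carbon attached, should lie well above the conjugated reactant. It expected the barrier to lie above that product again, since a saturated carbon would have to slide across the double bond through a bridged arrangement with scant help from the hydroxyl or the ester group. The forecaster thought that the methyl group and the hydroxyl group would offset only a small part of this cost. Because the product was expected to be so costly, the transition state should look like the product, with the ring already contracted. In such a geometry the forecaster expected the old bond to C7 to change ahead of the new bond to C8. It reasoned that a single shift of this kind would have no place to pause, and that the path should pass smoothly through its one transition state.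

Now the computed path, with two conventions stated at the outset: energies are given in electronic energy at B3LYP-D3(BJ)/def2-SVP in the gas phase, unless something else is named, and a barrier is counted from the minimum at the reactant end of the path, and the bond orders are of Wiberg's kind, in the IAO basis.

At the reactant end of the stretch, look at how C9 stands relative to its old and new partners: 2% into the stretch of the path in which the bonds change, the electronic energy at B3LYP-D3(BJ)/def2-SVP in the gas phase stands at 31.9 kcal/mol above the minimum at the reactant end of the path; C9-C8 is 2.22 Å long (bond order 0.02), C9-C7 is 1.64 Å long (0.89).

The next thing to ask is where the top of the path lies. In the calculation the transition state lies at 55% of the stretch of the path in which the bonds change. On the position of that top: the blind forecast that the transition state would be late holds: judged by how far the bond changes have come, the transition state is late.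

The height there comes out as a 91.0 kcal/mol barrier in electronic energy above the minimum at the reactant end of the path at B3LYP-D3(BJ)/def2-SVP in the gas phase. A single-point energy on the same geometries yields an 87.7 kcal/mol barrier in electronic energy above the minimum at the reactant end of the path at ωB97M-V/def2-TZVP//B3LYP-D3(BJ)/def2-SVP in the gas phase. As for the height, the blind forecast of 70.0 kcal/mol for the barrier in electronic energy above the minimum at the reactant end of the path at B3LYP-D3(BJ)/def2-SVP in the gas phase lies 21.0 kcal/mol under the calculated value.

Beyond the top, look again at the two bonds of C9 and at the energy: 77% into the stretch of the path in which the bonds change, the electronic energy at B3LYP-D3(BJ)/def2-SVP in the gas phase stands at 82.4 kcal/mol above the minimum at the reactant end of the path; C9-C8 is 1.71 Å long (bond order 0.80), C9-C7 is 2.21 Å long (0.13).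

How do the two bonds share the path? For the new bond, C9-C8 reaches half of its change at 53% of the stretch of the path in which the bonds change; for the old one, C9-C7 reaches half of its change at 44% of that stretch. Regarding the sequence, the blind forecast that C9-C7 would change before C9-C8 along the path has the numbers leaning in its favour: they put C9-C7 ahead, though not by enough on every measure for a firm call.

The forecast that the path would run in one stage holds: the path runs in one stage.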